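In `c1ccc(-c2cc[c:8]([N+:1]#[C-:5])cc2)cc1>>c1ccc(-c2cc[c:8]([C:5]#[N:1])cc2)cc1`, one bond has to be made and one has to be broken: C8-C5 forms and C8-N1 breaks. The step drawn here, read from left to right, is a rearrangement of an isocyanide to a nitrile.

The drawn structures show what this asks of the atoms. On the left of the arrow, C8 is a carbon of a benzene ring, and across that ring from C8 stands a phenyl group, joined by a single bond. C8 carries N1, and N1 is joined to C5 by a triple bond. N1 bears a formal positive charge, C5 bears a formal negative charge, and C5 has no other neighbour. On the right of the arrow, C8 carries C5, C5 is joined to N1 by a triple bond, N1 has no other neighbour, and neither atom bears a formal charge. The atom attached to the ring is therefore N1 on one side and C5 on the other. The link between N1 and C5 is drawn as a triple bond on both sides. Neither ring appears among the bonds that change, and both sides hold the same atoms, so the two drawings are isomers. C8 is the shared partner of both changing bonds, so attention gathers at this one ring carbon.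

Several questions are open. Where along the path does the transition state lie? How high does it stand? How does the product end compare in energy with the reactant end? In how many stages do the bonds change, and at what points do C8-C5 and C8-N1 reach the midpoint of their change?

To answer them, the path is followed from the reactant end toward the product end. For the energies, the level is B3LYP-D3(BJ)/def2-SVP in the gas phase and the energies are given in electronic energy, unless something else is named; a barrier is counted from the minimum at the reactant end of the path. For the bonds, the bond orders are of Wiberg's kind, in the IAO basis and the charges are IAO charges. The atoms to watch are C8, N1 and C5, and at each point there are two distances to read, each with its bond order. 1% into the stretch of the path in which the bonds change, the electronic energy at B3LYP-D3(BJ)/def2-SVP in the gas phase stands at 18.9 kcal/mol above the minimum at the reactant end of the path; C8-C5 is 2.30 Å long (bond order 0.05), C8-N1 is 1.42 Å long (0.97).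

In how many stages do the bonds change? Along the path the bonds change in one stage. And where does each bond reach the midpoint of its change? C8-C5 reaches half of its change at 53% of the stretch of the path in which the bonds change, and C8-N1 reaches half of its change at 57% of that stretch.

The next place to look is the saddle point of the path. Where does the transition state lie? The transition state comes at 63% of that stretch. Judged by how far the bond changes have come, the transition state is late. As for its height, the calculation gives a 42.0 kcal/mol barrier in electronic energy above the minimum at the reactant end of the path at B3LYP-D3(BJ)/def2-SVP in the gas phase. Beside it stands a 37.2 kcal/mol barrier in electronic energy above the minimum at the reactant end of the path at ωB97M-V/def2-TZVP//B3LYP-D3(BJ)/def2-SVP in the gas phase.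

At this saddle point the eye returns to C8 and its two partners, N1 and C5. 63% into the stretch of the path in which the bonds change, the electronic energy at B3LYP-D3(BJ)/def2-SVP in the gas phase stands at 42.0 kcal/mol above the minimum at the reactant end of the path; C8-C5 is 1.63 Å long (bond order 0.70), C8-N1 is 1.79 Å long (0.44). The point at 63% of that stretch is not the path's end: its energy stands 61.4 kcal/mol above the minimum at the product end of the path. The step has a -19.4 kcal/mol reaction energy in electronic energy between the minima at the two ends of the path at B3LYP-D3(BJ)/def2-SVP in the gas phase.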